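The forecaster had the two drawn structures, the list of bonds that change, and the method to be used. It had no geometry, no energy and no bond order. The starting material is `O=[C:1](O)[CH2:3][C:9](=[O:4])C(O)O`, an acid whose carboxyl carbon C1 hangs on the methylene carbon C3, which in turn is joined to the ketone carbon C9. The ketone oxygen is O4, and C9 also carries a carbon with two hydroxyl groups that takes no part in the change. The product is `[CH2:3]=[C:9]([O:4][C:1](=O)O)C(O)O`. Reading one drawing against the other, C3-C1 breaks and C1-O4 forms, so the carboxyl group moves from carbon to oxygen. In the drawings C3-C9 rises to a double bond and C9-O4 drops to a single bond. The four atoms C1, C3, C9 and O4 are the ones that have to come into a ring for this to happen in the same step.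

The forecaster reasoned that a shift of an acyl carbon across so small a ring should be electronically disfavoured. It pictured C1 as having to keep partial bonds to a carbon and to an oxygen while the ketone pi system would rearrange into the new double bond. The forecaster thought that the electrophilic nature of C1 and its hydroxyl group might ease matters somewhat, and that the diol-bearing group on C9 might steady positive character there, though this last idea is probably mistaken, as that group withdraws electrons inductively. The forecaster judged that poor overlap in the ring would still weigh heaviest, and that the barrier should be set accordingly. The forecaster argued that the exchange of a carbon-carbon single bond for a carbon-oxygen single bond should leave the two sides close in energy. The forecaster inferred that the saddle point should then lie midway, and that both partial bonds should be stretched beyond ordinary single bonds.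

Now to what the calculation gives, beginning with the geometry. As to the course of the path, the path has a single stage. The bond that has to go starts from a C3-C1 distance of 1.51 Å at the reactant end of the path. In the optimised saddle point the same pair of atoms shows a C3-C1 distance of 2.04 Å at the transition state. On this breaking bond, the forecast of 2.05 Å for C3-C1 was 0.01 Å too long, which counts as a hit. The other partial bond of the ring is the one from the carboxyl carbon to the ketone oxygen, and the saddle point has a C1-O4 distance of 1.69 Å. The forecast of 1.95 Å for C1-O4 was 0.26 Å too long. For reference, the finished enol carbonate ends with a C1-O4 distance of 1.34 Å at the product end of the path.

How far has each bond come at that point? A word on terms is needed here: by bond order is meant the Wiberg bond order in the IAO basis, by charge the IAO charge, at B3LYP-D3(BJ)/def2-SVP. The computed structure carries a bond order of 0.52 for C1-O4 at the transition state and a bond order of 0.40 for C3-C1. Counted as progress, C1-O4 stands at 50% of its change in bond order, and C3-C1 stands at 58% of its change in bond order. For the pair, the two forming and breaking bonds have made 54% of their change in bond order on average. The two bonds that only change their order stand at a bond order of 1.34 for C3-C9 and a bond order of 1.35 for C9-O4. Regarding where the saddle point lies along the path, the blind forecast that the transition state would be central holds: the transition state is central.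

That leaves the energies, and the convention comes with them: barriers are counted from the minimum at the reactant end of the path; unless something else is named they are given in electronic energy, in the gas phase, at ωB97M-V/def2-TZVP//B3LYP-D3(BJ)/def2-SVP. Between starting acid and enol carbonate the calculation finds a reaction energy in electronic energy between the minima at the two ends of the path at ωB97M-V/def2-TZVP//B3LYP-D3(BJ)/def2-SVP in the gas phase that comes to 16.0 kcal/mol. At this level the step is further uphill than the forecaster expected in guessing that the two sides would be close in energy. The climb to the four-membered ring of reacting atoms comes out as a barrier in electronic energy above the minimum at the reactant end of the path at ωB97M-V/def2-TZVP//B3LYP-D3(BJ)/def2-SVP in the gas phase that comes to 68.1 kcal/mol. Set against that number, the blind forecast of 46.0 kcal/mol for the barrier in electronic energy above the minimum at the reactant end of the path at ωB97M-V/def2-TZVP//B3LYP-D3(BJ)/def2-SVP in the gas phase was 22.1 kcal/mol too low.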